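`O=[N+]([O-])c1ccc([C:1]#[N+:8][CH2-:2])cc1.C1CC1[C:4]#[CH:9]>>O=[N+]([O-])c1ccc([C:1]2=[N:8][CH2:2][CH:9]=[C:4]2C2CC2)cc1`

`O=[N+]([O-])c1ccc([C:1]#[N+:8][CH2-:2])cc1.COC[C:4]#[CH:9]>>COC[C:4]1=[CH:9][CH2:2][N:8]=[C:1]1c1ccc([N+](=O)[O-])cc1`

Taken from left to right as drawn, the one reaction is a 1,3-dipolar cycloaddition of a nitrile ylide to an alkyne and so is the other.

The cyclopropyl member and the methoxymethyl member share one partner on the left-hand side: the nitrile ylide with a nitrophenyl ring on C1, a formal positive charge on N8 and a formal negative charge on the methylene end C2. The other partner in each is a terminal alkyne, with the hydrogen on C9 and the varied group on C4. The right-hand side of each is a single molecule with a five-membered ring of C1, N8, C2, C9 and C4.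

That ring has two new bonds, C1-C4 and C2-C9, both carbon-carbon single bonds. No bond is gone outright. The alkyne triple bond C4-C9 is drawn as a double bond in the ring, the carbon-nitrogen triple bond of the ylide is also drawn as a double bond there, and the formal charges on N8 and C2 are gone.

The one group that is changed sits on C4. On the left-hand side, C4 is an alkyne carbon; on the right-hand side, it is a ring carbon joined to C1 and C9. In each member, the group therefore stands directly on an atom whose bonds change. The cyclopropyl group is attached through one carbon of its three-membered ring, the methoxymethyl group through its methylene carbon, which carries the ether oxygen.

The same structures, those optimised in the gas phase, are used in both media; what is compared throughout is the electronic reaction energy at B3LYP-D3(BJ)/def2-SVP; one definition serves both members: right-hand side less left-hand side, taken between the separate, relaxed molecules of the two sides; a difference of 1.0 kcal/mol or less is too close to call; above that, the lower reaction energy is the more negative or less positive one.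

The reaction energies in the gas phase are -92.4 kcal/mol (the cyclopropyl member) and -96.3 kcal/mol (the methoxymethyl member); the difference comes to 3.9 kcal/mol, and the lower value belongs to the methoxymethyl member.

In a conductor-like polarizable continuum model of acetonitrile, -90.5 kcal/mol is computed as the reaction energy of the cyclopropyl member, -94.2 kcal/mol as that of the methoxymethyl member: the methoxymethyl member is lower in reaction energy by 3.7 kcal/mol.

On paper, the methoxymethyl member's reaction forwards and the cyclopropyl member's backwards add up to an exchange, whose energy is the methoxymethyl member's reaction energy less the cyclopropyl member's.

Putting the conductor-like model of acetonitrile in place of the gas phase shifts the cyclopropyl member's reaction energy by +1.9 kcal/mol and the methoxymethyl member's by +2.1 kcal/mol; with its sign, the difference is -3.9 kcal/mol before and -3.7 kcal/mol after the change, 0.2 kcal/mol apart.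

In this class, where 175 pairs of 187 reactions are counted, the median sizes are 1.0 kcal/mol for the shift of a reaction energy and 0.3 kcal/mol for the change of a difference; in eight pairs out of ten the change stays at 0.6 kcal/mol or less; for the 99 pairs that can be ranked in the gas phase, the ranking in the conductor-like model of acetonitrile is the same in 87, reversed in none and too close to call in 12; that count includes this pair.

For one more pair from the class, the difference in the gas phase serves as the estimate in the conductor-like model of acetonitrile, to within 0.6 kcal/mol eight times out of ten; of the 99 ranked pairs the ranking survives in 87; the 0.3 kcal/mol of a difference compares with 1.0 kcal/mol for a reaction energy on its own: at least double; the counts compare one setting with the other and give no verdict on the continuum model.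

In this pair the difference changes by 0.2 kcal/mol, within the rule's 0.6 kcal/mol; the methoxymethyl member stays the lower member, in the gas phase and in the conductor-like model of acetonitrile.

How often such an estimate holds was counted on some computed cases of the class; for further cases it may hold less often.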